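Both reactions start from the same four-membered ring, made of one oxygen and three carbons, with two methyl groups on one ring carbon. Here are the two reactions as drawn: `CCC(=O)[C:9]1=[CH:1][O:2][C:4]1(C)C>>CCC(=O)[C:9]([CH:1]=[O:2])=[C:4](C)C` and `C[C:4]1(C)[O:2][CH:1]=[C:9]1c1ccc(C(F)(F)F)cc1>>C[C:4](C)=[C:9](c1ccc(C(F)(F)F)cc1)[CH:1]=[O:2]`. The carbon with the methyl groups is C4, bonded to O2 and C9, and C1 joins O2 to C9 through its double bond to C9. In both reactions O2-C4 breaks and the ring opens. On the product side O2-C1 rises to a double bond, C9-C4 rises to a double bond, and C1-C9 drops to a single bond.

What, then, has been changed? One group on C9: a propanoyl group in one reaction, a 4-(trifluoromethyl)phenyl group in the other. C9 keeps its three neighbours in the drawing, and it stands next to C4, the carbon that loses its bond to O2. The varied group is therefore attached one atom away from the breaking bond.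

A sceptic wants four things settled. What happens to the barrier? How long is the breaking bond at each transition state? Where on the path does each transition state sit? Where does each step end?

The terms have to be fixed ahead of any figure: unless something else is named, an energy here is an electronic energy at ωB97M-V/def2-TZVP on geometries from B3LYP-D3(BJ)/def2-SVP in the gas phase, and a barrier is counted from the reactant at its lowest located minimum. For the bonding along the path, by bond order is meant the Wiberg bond order in the IAO basis, at B3LYP-D3(BJ)/def2-SVP.

Now the barrier. In the calculation, going from the propanoyl member to the 4-(trifluoromethyl)phenyl member raises the barrier in electronic energy above the reactant at its lowest located minimum at ωB97M-V/def2-TZVP//B3LYP-D3(BJ)/def2-SVP in the gas phase by 4.4 kcal/mol, from 23.5 kcal/mol to 27.9 kcal/mol.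

A pair of barriers says nothing yet about the structures at the top. The group stands next to C4, and the next bond to ask about is O2-C4. How stretched is it in each member? In the optimised structures, O2-C4 at the transition state of the 4-(trifluoromethyl)phenyl member, 2.09 Å, is shorter than that bond at the transition state of the propanoyl member, 2.13 Å.

One distance covers one bond, and three more bonds are changing their order along the way. Where does each saddle point lie on the path as a whole? On that question, the transition state of the propanoyl member is late, and the transition state of the 4-(trifluoromethyl)phenyl member is central.

Next comes the far end of the step. With the ring open, at `CCC(=O)C(C=O)=C(C)C` and `CC(C)=C(C=O)c1ccc(C(F)(F)F)cc1`, the reaction energy in electronic energy between the reactant and the product, each at its lowest located minimum at ωB97M-V/def2-TZVP//B3LYP-D3(BJ)/def2-SVP in the gas phase for the propanoyl member, -12.9 kcal/mol, is higher than that for the 4-(trifluoromethyl)phenyl member, -16.1 kcal/mol.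

One check remains for anyone wary of a single method: what do the barriers look like at the level that supplied the geometries? The barrier in electronic energy above the reactant at its lowest located minimum at B3LYP-D3(BJ)/def2-SVP in the gas phase for the 4-(trifluoromethyl)phenyl member, 24.1 kcal/mol, is higher than that for the propanoyl member, 19.7 kcal/mol.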